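Student: How high does the barrier come out when `C=CC` and `NNC=O` trade partners to give `C=C(C)C=O` and `NN`, and what does the saddle point look like?

Let me begin with somebody who saw only the drawn structures and had to commit to answers. The forecaster thought at once of a four-centre exchange without any catalyst or polar help. It reasoned that a strong, non-acidic vinylic bond to hydrogen would have to be cleaved inside a small ring of reacting atoms, and that this alone should make the barrier very high. The forecaster argued that the pi electrons of the alkene might assist the attack on the formyl carbon, but that the help would be limited. It reasoned that the positive character should then build up on the terminal methylene carbon, which it judged an unfavourable place. The forecaster assumed that the amino group next to the reacting nitrogen would make that nitrogen a slightly better acceptor for the hydrogen, an effect it expected to be small. From its sense of four-centre steps the forecaster guessed a barrier inside a broad and high range.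

On the geometry, the forecaster pictured acylium-like character at the formyl carbon, so it expected the bond from that carbon to nitrogen to be strongly stretched. It pictured the hydrogen in flight between carbon and nitrogen, and it expected a length for the breaking bond to hydrogen of the kind it thought usual for such a transfer. With both breaking bonds expected to be clearly elongated, the forecaster judged that the transition state would be late.

Here is what can be read off the drawing, `C=[CH:5]C.N[NH:9][CH:7]=O>>C=[C:5](C)[CH:7]=O.N[NH2:9]`. C5 is the alkene carbon that bears the methyl group and H5. C7 is the formyl carbon, and N9 is the nitrogen bonded to it. C5-H5 breaks and N9-C7 breaks. C5-C7 forms and H5-N9 forms. The four reacting atoms make a ring of four atoms at the transition state.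

The RGD1 data set reports no path followed from this saddle point at a DFT level; it assigned the saddle point to this reaction with a trained classifier. The saddle point and the energies are the set's: electronic energies at B3LYP-D3/TZVP in the gas phase, each side as the set optimised it, each molecule on its own. Ours, at B3LYP-D3(BJ)/def2-SVP on the set's geometries, are the bond orders (Wiberg, IAO basis) and the IAO charges.

Take the bond to hydrogen to begin with. The optimised saddle point has C5-H5 at 1.46 Å at the transition state, opposite H5-N9 at 1.25 Å. The forecast of 1.45 Å for C5-H5 is 0.01 Å shorter than the calculated value and counts as a hit.

Next look at the bond between nitrogen and the formyl carbon. The same geometry shows N9-C7 at 1.60 Å and C5-C7 at 2.01 Å. On this length, the forecast of 2.00 Å for N9-C7 is 0.40 Å longer than the calculated value.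

The bond orders speak to the same two breaking bonds: the bond order of C5-H5 at the transition state, 0.33, is smaller than that of N9-C7, 0.76. For the two forming bonds, the bond order of C5-C7 at the transition state, 0.43, and that of H5-N9, 0.47, are about the same. Expressed as shares of each bond's change, C5-H5 has made 65% of its change in bond order at the transition state, and N9-C7 has made 39% of its change in bond order. On the forming side, C5-C7 has made 41% of its change in bond order, and H5-N9 has made 51% of its change in bond order. At the transition state, C5-H5 is further along than N9-C7. On average the four forming and breaking bonds stand at 49% of their change in bond order at the transition state, and the calculation attaches a synchronicity of 0.88 at the transition state. As to where the saddle point stands between the two sides, the blind forecast that the transition state would be late does not hold: the saddle point is central.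

Now the energies, which answer your opening question. Between the two sides the calculation gives a reaction energy that comes to 13.1 kcal/mol. The way back has a reverse barrier of 58.0 kcal/mol above the separate products. In the forward direction the saddle point stands as a 71.1 kcal/mol barrier above the separate reactants. The blind forecast of 84.0 kcal/mol for the barrier lies 12.9 kcal/mol over the calculated value.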